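For `[H]/N=[C:1](\N)[NH:5][C:4](=O)[NH2:3]>>N=[C:1](N)[NH2:3].O=[C:4]=[NH:5]`, where C1-N3 must be made and N5-C1 and C4-N3 must be broken, what is the barrier of the step in two kinds of calculation, and what is to be allowed for on a next step of the same kind? In this step a carbon-nitrogen bond forms, two carbon-nitrogen bonds break and a carbon-nitrogen single bond becomes a double bond; the steps of its class, steps that start from one molecule, taken from a public data set and computed anew, all share this pattern of bonds between the same elements. In the steps of one class the same bonds change and the same ones share an atom; the members have at most 10 non-hydrogen atoms. The reactant `[H]/N=[C:1](\N)[NH:5][C:4]([NH2:3])=O` is guanylurea, an open chain in which N5 bears one hydrogen and links two carbons. C1 bears three nitrogens: N5, an amino nitrogen, and an imino nitrogen joined by a double bond. C4 is a carbonyl carbon, with its oxygen double-bonded and the amino nitrogen N3 as its third neighbour beside N5. N3 is the atom that changes partner, passing from C4 to C1. At the saddle point C1, N3, C4 and N5 form a ring of four atoms. The one molecule then comes apart into two. Guanidine, `N=[C:1](N)[NH2:3]`, holds the new C1-N3 bond, with N3 as an amino group on C1. Isocyanic acid, `[NH:5]=[C:4]=O`, is the other product: N5-C4 rises to a double bond, and C4 now bears two double bonds, one to N5 and one to oxygen, and no other neighbour. Counted from the minimum at the reactant end of the path: electronic energies, gas phase, geometries from B3LYP-D3(BJ)/def2-SVP throughout. This step's barrier reads 66.9 kcal/mol at B3LYP/def2-SVP and 66.7 kcal/mol at B3LYP-D3(BJ)/def2-SVP, a move by -0.2 kcal/mol. Of its class 162 steps are computed alike: for them that move has a median of -0.7 kcal/mol, and eight of ten lie between -1.6 kcal/mol and +0.2 kcal/mol: this step lies inside that span. Here the allowance outweighs the class's median move, -0.7 kcal/mol; for a next step computed alike expect the barrier at B3LYP-D3(BJ)/def2-SVP within 0.9 kcal/mol of its barrier at B3LYP/def2-SVP plus the class's median: of the steps counted, eight of ten or more bear that out. 0.2 kcal/mol is this step's miss with nothing added, 0.5 kcal/mol its miss with the median added (66.9 kcal/mol gives 66.2 kcal/mol, against 66.7 kcal/mol at B3LYP-D3(BJ)/def2-SVP); the second is within the allowance; on this step the median added makes the miss larger, not smaller. This step belongs to the 162 steps counted.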